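The reactant `[CH2:7]=[CH:5][O:3][C@H:8](C)[C:1]#[C:2]C=O` carries a methyl group and a hydrogen on C8, and C8 is joined through O3 to a vinyl group made of C5 and C7. On its other side C8 is bonded to the alkyne carbon C1, and the far alkyne carbon C2 bears a formyl group. The step as drawn is `C[C@@H:8]([O:3][CH:5]=[CH2:7])[C:1]#[C:2]C=O>>C[CH:8]=[C:1]=[C:2](C=O)[CH2:7][CH:5]=[O:3]`. C7-C2 forms and O3-C8 breaks. C5-O3 rises to a double bond, C7-C5 drops to a single bond and C8-C1 rises to a double bond, leaving C1-C2 drawn as a double bond in the product. At the transition state the reacting atoms form a ring of six atoms. As drawn, from left to right, this step is a propargyl Claisen-type [3,3]-sigmatropic rearrangement to an allene. In the computed transition state, the group on the carbon losing its bond to oxygen is pseudo-equatorial: seen along the breaking bond, it lies farther than that carbon's hydrogen from the carbon beyond the oxygen; the pseudo-axial arrangement was not computed, so this barrier is that of the pseudo-equatorial arrangement alone and is not shown to be the reaction's lowest.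

From the structures alone, the forecaster reasoned that the methyl group on C8 would stabilise the positive character developing there as the carbon-oxygen bond loosened. It judged the formyl group to be more important. The forecaster reasoned that this group would make the alkyne electron-poor and, mistakenly, that it would turn C2 into a good terminus for attack by the nucleophilic enol ether carbon C7; a formyl group on C2 in fact makes C1 the electrophilic end of the alkyne. The supposed polarisation was thought to bring the barrier below that of the unsubstituted system. For the reaction energy, the forecaster reasoned that exchanging the enol ether pi bond and a carbon-oxygen bond for a carbonyl pi bond and a carbon-carbon bond would release energy. It expected the allene to cost part of that gain, which would leave the step less exothermic than its all-alkene analogue.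

Unless something else is named, an energy here is an electronic energy at ωB97M-V/def2-TZVP on geometries from B3LYP-D3(BJ)/def2-SVP in the gas phase, and a barrier is counted from the reactant at its lowest located minimum. The calculation gives a 26.5 kcal/mol barrier in electronic energy above the reactant at its lowest located minimum at ωB97M-V/def2-TZVP//B3LYP-D3(BJ)/def2-SVP in the gas phase. The blind forecast of 27.0 kcal/mol for the barrier in electronic energy above the reactant at its lowest located minimum at ωB97M-V/def2-TZVP//B3LYP-D3(BJ)/def2-SVP in the gas phase lies 0.5 kcal/mol over the calculated value and counts as a hit.

The same saddle point can be quoted in other kinds of energy. Zero-point energy comes in with a 25.8 kcal/mol barrier in electronic energy with zero-point energy above the reactant at its lowest located minimum at ωB97M-V/def2-TZVP//B3LYP-D3(BJ)/def2-SVP in the gas phase. Next stands a 25.0 kcal/mol barrier in enthalpy above the reactant at its lowest located minimum at ωB97M-V/def2-TZVP//B3LYP-D3(BJ)/def2-SVP in the gas phase. The step to free energy brings a 27.5 kcal/mol barrier in free energy (harmonic, 1 atm) above the reactant at its lowest located minimum at ωB97M-V/def2-TZVP//B3LYP-D3(BJ)/def2-SVP in the gas phase. Going from electronic energy to free energy (harmonic, 1 atm) at B3LYP-D3(BJ)/def2-SVP in the gas phase moves the barrier, counted from the reactant at its lowest located minimum, by 1.0 kcal/mol, which counts as about the same.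

The treatment of low modes after Grimme gives each vibration an entropy between that of a harmonic oscillator and that of a free rotor, the softer vibrations lying closer to the rotor, while zero-point energy and enthalpy stay harmonic. With that treatment the result is a 27.1 kcal/mol barrier in free energy (low modes after Grimme, 1 atm) above the reactant at its lowest located minimum at ωB97M-V/def2-TZVP//B3LYP-D3(BJ)/def2-SVP in the gas phase. The molar standard state comes next, with a 27.5 kcal/mol barrier in free energy (harmonic, 1 M) above the reactant at its lowest located minimum at ωB97M-V/def2-TZVP//B3LYP-D3(BJ)/def2-SVP in the gas phase and a 27.1 kcal/mol barrier in free energy (low modes after Grimme, 1 M) above the reactant at its lowest located minimum at ωB97M-V/def2-TZVP//B3LYP-D3(BJ)/def2-SVP in the gas phase.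

The count also has a second starting point, with a 26.0 kcal/mol barrier in electronic energy above the minimum at the reactant end of the path at ωB97M-V/def2-TZVP//B3LYP-D3(BJ)/def2-SVP in the gas phase.

Beyond the saddle point lies the product. The step has a -26.6 kcal/mol reaction energy in electronic energy between the minima at the two ends of the path at ωB97M-V/def2-TZVP//B3LYP-D3(BJ)/def2-SVP in the gas phase. It also has a -28.5 kcal/mol reaction energy in electronic energy between the minima at the two ends of the path at B3LYP-D3(BJ)/def2-SVP in the gas phase. The calculation adds a -26.9 kcal/mol reaction energy in electronic energy between the separate, relaxed molecules of the two sides at ωB97M-V/def2-TZVP//B3LYP-D3(BJ)/def2-SVP in the gas phase. The blind forecast of -17.0 kcal/mol for the reaction energy in electronic energy between the separate, relaxed molecules of the two sides at ωB97M-V/def2-TZVP//B3LYP-D3(BJ)/def2-SVP in the gas phase lies 9.9 kcal/mol over the calculated value.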